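`C[Si](C)(C)C[N:3]=[N+:7]=[N-:5].N#C[C:9]#[C:6]C#N>>C[Si](C)(C)C[n:3]1[n:7][n:5][c:6](C#N)[c:9]1C#N`

`N#Cc1ccc([N:3]=[N+:7]=[N-:5])cc1.N#C[C:9]#[C:6]C#N>>N#Cc1ccc(-[n:3]2[n:7][n:5][c:6](C#N)[c:9]2C#N)cc1`

Each of the two reactions drawn here, read from left to right, is a 1,3-dipolar cycloaddition of an azide to an alkyne.

Both reactions share one partner, an alkyne whose two carbons, C9 and C6, each carry a cyano group. Both also share the azide unit, a chain of three nitrogen atoms: N3 bears the substituent, N7 in the middle carries a formal positive charge, and N5 at the end carries a formal negative charge. In each reaction two bonds form, N3-C9 and N5-C6, joining the two ends of the azide chain to the two alkyne carbons. No bond is drawn as breaking: C9-C6, a triple bond in the alkyne, and N7-N5 both remain as bonds of the new ring. The one group that is changed sits directly on N3, an atom that gains a bond. In the (trimethylsilyl)methyl member, N3 is bonded to a methylene carbon, and that carbon is bonded to a silicon atom bearing three methyl groups. In the 4-cyanophenyl member, N3 is bonded directly to a carbon of a benzene ring, and the para carbon of that ring bears a cyano group. Each product is a triazole, a five-membered ring of three nitrogen atoms and two carbon atoms. Its atoms run N3, N7, N5, C6, C9, with the changed group on N3 and a cyano group on each of C6 and C9.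

The two barriers have the same kind of zero: the separated molecules; every barrier below is an electronic energy in the gas phase; the energies at both levels rest on the geometries optimised at B3LYP-D3(BJ)/def2-SVP; gaps of 1.0 kcal/mol or less are left uncalled.

At M06-2X/def2-TZVP, the (trimethylsilyl)methyl member has a barrier of 14.7 kcal/mol and the 4-cyanophenyl member one of 20.9 kcal/mol: the two lie 6.2 kcal/mol apart, and the (trimethylsilyl)methyl member has the lower barrier.

At ωB97M-V/def2-TZVP the barrier is 12.4 kcal/mol for the (trimethylsilyl)methyl member and 18.1 kcal/mol for the 4-cyanophenyl member; between the two lies a gap of 5.7 kcal/mol, the (trimethylsilyl)methyl member being the lower.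

The change from M06-2X/def2-TZVP to ωB97M-V/def2-TZVP moves the (trimethylsilyl)methyl member's barrier by -2.3 kcal/mol and the 4-cyanophenyl member's by -2.8 kcal/mol; taken as the 4-cyanophenyl member's barrier less the (trimethylsilyl)methyl member's, the gap is +6.2 kcal/mol at M06-2X/def2-TZVP and +5.7 kcal/mol at ωB97M-V/def2-TZVP, a move of 0.5 kcal/mol.

Across 420 counted pairs of 327 reactions in this class, 2.6 kcal/mol is the median size of a barrier's move and 0.1 kcal/mol that of a gap's; eight of ten gaps move by 0.3 kcal/mol or less; the order that is called at M06-2X/def2-TZVP, in 229 pairs, stands at ωB97M-V/def2-TZVP in 217, is turned round in none and is too close to call in 12; this pair is one of those counted.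

If a further pair of this class is in question, what the gap is at M06-2X/def2-TZVP serves as the estimate at ωB97M-V/def2-TZVP, and eight of ten stay within 0.3 kcal/mol of that; a single barrier is another matter: its median move, 2.6 kcal/mol, is at least twice the gap's, 0.1 kcal/mol; how true either level is lies outside these numbers.

The gap of this pair moves by 0.5 kcal/mol, which lies beyond the 0.3 kcal/mol that covers eight cases of ten; the (trimethylsilyl)methyl member has the lower barrier at M06-2X/def2-TZVP and at ωB97M-V/def2-TZVP alike: the order holds.

How often such an estimate holds was counted on some computed cases of the class; for further cases it may hold less often.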